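The groups on the reacting atoms stand in the drawing itself: `O=[N+]([O-])c1cccc(-[c:9]2[n:11][n:5][cH:3][n:10][n:4]2)c1.CO[C:8]#[CH:2]>>CO[C:8]1=[CH:2][C@@:9]2(c3cccc([N+](=O)[O-])c3)[N:11]=[N:5][C@@H:3]1[N:10]=[N:4]2`. The step drawn here, read from left to right, is a Diels-Alder reaction of an azine with an alkyne.

The azine, `O=[N+]([O-])c1cccc(-[c:9]2[n:11][n:5][cH:3][n:10][n:4]2)c1`, is a tetrazine: a six-membered ring of four nitrogen and two carbon atoms, with the nitrogen atoms in two adjacent pairs, N11 bonded to N5 and N4 bonded to N10. Each such pair separates C9 from C3. C9 carries a phenyl ring with a nitro group in the meta position, and C3 carries a hydrogen atom. The alkyne, `[CH:2]#[C:8]OC`, has a methoxy group on C8, attached through its oxygen atom, and a hydrogen atom on C2. Each end of the alkyne bonds to one ring carbon: C9-C2 forms between the aryl-bearing ring carbon and the hydrogen-bearing alkyne carbon, and C3-C8 forms between the hydrogen-bearing ring carbon and the methoxy-bearing alkyne carbon. The triple bond C2-C8 drops to a double bond. In the azine ring, C9-N4, C9-N11, N5-C3 and N10-C3 drop to single bonds, while N4-N10 and N11-N5 rise to double bonds. The product, `CO[C:8]1=[CH:2][C@:9]2(c3cccc([N+](=O)[O-])c3)[N:4]=[N:10][C@H:3]1[N:5]=[N:11]2`, is bicyclic: C9 and C3 are now bridgeheads, joined by three bridges of two atoms each, one of carbon and two of nitrogen. C9 now bears the aryl group, two nitrogen atoms and C2; C3 bears its hydrogen atom, two nitrogen atoms and C8.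

Geometries from B3LYP-D3(BJ)/def2-SVP; on them electronic energies in the gas phase, barriers from the separated molecules. -8.2 kcal/mol: by so much this step's barrier moves from B3LYP/def2-SVP, 20.7 kcal/mol, to B3LYP-D3(BJ)/def2-SVP, 12.5 kcal/mol. Of its class 182 steps are computed alike: for them that move has a median of -9.1 kcal/mol, and eight of ten lie between -10.9 kcal/mol and -7.2 kcal/mol: this step lies inside that span. The B3LYP-D3(BJ)/def2-SVP barrier of a next step computed alike is estimated from its B3LYP/def2-SVP barrier by adding the class's median, and 1.9 kcal/mol is the allowance: no fewer than eight of ten counted steps lay within the allowance. Before anything is added, this step's two barriers stand 8.2 kcal/mol apart; counting the median in, the sum is 11.6 kcal/mol, the distance 0.9 kcal/mol: within the allowance. This step belongs to the 182 steps counted.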